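`C1[C@@H]2O[C@@H](O)[C@@H](O)[C@H](O)[C@H]2O[C@@H](O1)c1ccc(c(OC[CH:4]=[CH2:5])[c:9]1)OC`

Two ring neighbours flank C9 in `C1[C@@H]2O[C@@H](O)[C@@H](O)[C@H](O)[C@H]2O[C@@H](O1)c1ccc(c(OC[CH:4]=[CH2:5])[c:9]1)OC>>c1([C@@H]2OC[C@H]3[C@H](O2)[C@@H](O)[C@H](O)[C@H](O)O3)ccc(c2OC[C@H:4]([CH2:5])[c:9]12)OC`: one carries the oxygen of the allyloxy group, and the other carries the acetal carbon of a fused bicyclic unit with three hydroxyl groups. C9 bears the unpaired electron and no hydrogen. In the allyl group, C4 is the inner alkene carbon, bonded to the methylene on that oxygen, and C5 is the terminal alkene carbon. The drawing shows a five-membered ring closure by an aryl radical onto an allyl group. The new bond is C4-C9. C5-C4 turns into a single bond, and the product carries its unpaired electron on the methylene carbon C5.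

The forecaster reasoned that aryl radicals rank among the most reactive carbon radicals and so should add readily to an unactivated alkene. It reasoned that the short tether should make the addition slightly harder than an intermolecular one. The forecaster argued that so exothermic a step should have an early transition state with a long forming bond. It also thought that the tight ring should pull that bond somewhat shorter than in an open intermolecular case.

Which lengths mark the new bond? The optimised structures give a C4-C9 distance of 2.35 Å at the transition state and C4-C9 measuring 1.53 Å at the path's end. The blind guess of 2.28 Å for C4-C9 at the transition state proved 0.07 Å too short. The alkene bond comes next, with C5-C4 at 1.32 Å at the path's start, C5-C4 measuring 1.34 Å at the saddle point and C5-C4 measuring 1.49 Å at the path's end.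

How large is the barrier? For the energies, the measure is gas-phase electronic energy, from the starting minimum. Both energies and geometries are those of OrbMol v2, which is a neural network potential. The computation returns a 2.6 kcal/mol barrier for closing the ring. The blind guess of 5.5 kcal/mol for the barrier turned out 2.9 kcal/mol too high. For the step as a whole, the computed figure is a reaction energy of -35.0 kcal/mol between the path's two minima. The barrier is that of a single starting conformer. The potential imitates ωB97M-V with def2-TZVPD.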